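Take the bonds that have to be made and broken, and name them by their atom labels as you read the reaction: `C[C:9](=[O:1])[O:7][CH2:5][CH2:2]c1ncco1>>C[C:9]([OH:1])=[O:7].c1coc([CH:2]=[CH2:5])n1`. As drawn, from left to right, this step is an ester pyrolysis (syn elimination of an acid from a carboxylic or carbonic ester). Which bonds are they, then? H2-O1 forms, H2-C2 breaks and C5-O7 breaks: one bond made, two broken.

What does the left side hold? You have one molecule, `C[C:9](=[O:1])[O:7][CH2:5][CH2:2]c1ncco1`, the acetate ester of an alcohol that carries an oxazole ring. Walk along it from the methyl end. A methyl group sits on the carbonyl carbon C9, and C9 holds O1 as its carbonyl oxygen and O7 as its ester oxygen. O7 is bonded to the methylene carbon C5, and C5 is joined to C2, a further methylene carbon, one of whose two hydrogens is H2. What else sits on C2? The oxazole ring, a five-membered ring with one nitrogen and one oxygen, joined to C2 through the ring carbon that lies between those two heteroatoms.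

Where does H2 end up? On O1, the carbonyl oxygen. At the saddle point the reacting atoms H2, O1, C9, O7, C5 and C2 form a ring of six atoms.

And what is new on the right? There you have two molecules, `C[C:9](=[O:7])[OH:1]` and `[CH2:5]=[CH:2]c1ncco1`. In acetic acid, C9-O1 drops to a single bond, O7-C9 rises to a double bond, and O1 now bears the former H2. In the other product, C2-C5 rises to a double bond, which gives a vinyl group on the oxazole ring, with C5 as its methylene end.

Gas phase, electronic energies, barriers from the reactant at its lowest located minimum; the geometries come from B3LYP-D3(BJ)/def2-SVP. This step's barrier is 42.9 kcal/mol at B3LYP-D3(BJ)/def2-SVP and 42.8 kcal/mol at B3LYP-D3(BJ)/def2-TZVP: it moves by -0.1 kcal/mol. In its class, 151 steps computed alike, the same change comes to -1.1 kcal/mol in the median and to between -1.7 kcal/mol and 0.0 kcal/mol in eight of ten: this step lies inside that span. In eight of ten or more of these steps the class's median, added to the barrier at B3LYP-D3(BJ)/def2-SVP, gave the barrier at B3LYP-D3(BJ)/def2-TZVP to within 1.1 kcal/mol: on a next step of the class computed alike allow for that much. This step's own sum, 41.8 kcal/mol, misses its barrier at B3LYP-D3(BJ)/def2-TZVP by 1.0 kcal/mol: within the allowance; with nothing added the two barriers lie 0.1 kcal/mol apart; this step is itself among the 151 steps counted.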